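`N#C[C:4]1=[CH:1]CC[CH:5]=[CH:3]1.C=C[CH:9]=[O:2]`

Which bonds have to be made, and which have to give way? Look for C5-C9 and C1-O2 in the reaction as drawn: `N#C[C:4]1=[CH:1]CC[CH:5]=[CH:3]1.C=C[CH:9]=[O:2]>>C=C[C@@H:9]1[C@@H:5]2CC[C@@H:1]([C:4](C#N)=[CH:3]2)[O:2]1`. The step drawn here, read from left to right, is a hetero-Diels-Alder reaction of a diene with a heterodienophile. What is the diene? On the left stands a six-membered carbon ring with two double bonds, C4-C1 and C5-C3, joined through the single bond C3-C4. The two remaining ring atoms are methylene groups, and they link C1 to C5. C4 carries the cyano group; C1, C3 and C5 each carry one hydrogen. And its partner? That is acrolein: C9 is the aldehyde carbon, double-bonded to O2, and it carries one hydrogen and the vinyl group. What is new on the right? C5-C9 forms, and C1-O2 forms. Which bonds are gone? None outright. C5-C3 drops to a single bond, C4-C1 drops to a single bond and C9-O2 drops to a single bond, while C3-C4 rises to a double bond. The product is one bicyclic molecule with C1 and C5 as bridgeheads. Three bridges of two atoms each run between them: the two methylene groups, C3 and C4, and C9 and O2. The cyano group sits on C4, in the new double bond, and the vinyl group sits on C9, beside the ring oxygen O2. All energies are electronic energies in the gas phase; by reaction energy is meant the difference between the separate, relaxed molecules of the two sides; the geometries come from B3LYP-D3(BJ)/def2-SVP and stay the same at both levels. This step's reaction energy reads -16.5 kcal/mol at B3LYP-D3(BJ)/def2-SVP and -9.4 kcal/mol at B3LYP-D3(BJ)/def2-TZVP: a shift of +7.1 kcal/mol. Within the class, over 648 counted steps, the shift has its median at +6.6 kcal/mol; +4.2 kcal/mol to +7.8 kcal/mol holds eight of ten; this step is among those counted and lies inside that span. With a further step of this class in hand, the class's rule gives its reaction energy at B3LYP-D3(BJ)/def2-TZVP as the one at B3LYP-D3(BJ)/def2-SVP plus 6.6 kcal/mol; the margin is 2.4 kcal/mol, that span's farthest reach from its median; that margin is on the change of level alone. On this step: -16.5 kcal/mol plus 6.6 kcal/mol gives -9.9 kcal/mol; the value computed at B3LYP-D3(BJ)/def2-TZVP is -9.4 kcal/mol; the difference, 0.5 kcal/mol, is inside the margin. With the geometries unchanged, a better level, ωB97M-V/def2-TZVP, gives this step a reaction energy of -18.2 kcal/mol.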